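`CCC[C:3](=[O:2])[CH:4]=[C:7]=[O:5].C[C:9]#[CH:10]>>CCC[c:3]1[o:2][c:9](C)[cH:10][c:7](=[O:5])[cH:4]1`

`CCC[C:3](=[O:2])[CH:4]=[C:7]=[O:5].CO[C:9]#[CH:10]>>CCC[c:3]1[o:2][c:9](OC)[cH:10][c:7](=[O:5])[cH:4]1`

Each of the two reactions drawn here, read from left to right, is a [4+2] cycloaddition of an alpha-oxoketene with an alkyne to a 4H-pyran-4-one.

One group is all that separates the two structures: the methyl member has a methyl group on C9, the methoxy member a methoxy group, bound through its oxygen to that same carbon. C9 is a reacting atom, so the changed group sits directly on an atom that gains a bond. The other alkyne carbon, C10, carries hydrogen in both members.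

The alpha-oxoketene partner is identical in both. A propyl chain stands on the ketone carbon C3, which holds O2 by a double bond. C3 is joined to C4, and C4 is double-bonded to the ketene carbon C7, which also holds O5.

Bonds, for both members: O2-C9 and C7-C10 form, and no bond breaks. O2-C3 drops to a single bond, as does C4-C7. C3-C4 rises to a double bond, and C9-C10 drops to a double bond.

Each product has a six-membered ring containing one oxygen. In it, O2 is the ring oxygen, C7 keeps O5 as its carbonyl oxygen, C3 bears the propyl chain, and C9 keeps the methyl group in the methyl member and the methoxy group in the methoxy member.

A barrier means, for both members, the height above the separated molecules; gaps of 1.0 kcal/mol or less are left uncalled; the kind of energy and the medium stay the same throughout: electronic energy, in the gas phase; the geometries come from B3LYP-D3(BJ)/def2-SVP for both levels.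

At B3LYP-D3(BJ)/def2-SVP, the methyl member has a barrier of 12.2 kcal/mol and the methoxy member one of 3.2 kcal/mol; the gap is 9.0 kcal/mol, and the lower barrier is the methoxy member's.

The barriers at ωB97M-V/def2-TZVP are 19.7 kcal/mol for the methyl member and 10.7 kcal/mol for the methoxy member; the gap is 9.0 kcal/mol, and the lower barrier is the methoxy member's.

With the change of level the methyl member's barrier moves by +7.5 kcal/mol and the methoxy member's by +7.5 kcal/mol: taken as the methoxy member's barrier less the methyl member's, the gap is -9.0 kcal/mol before the change and after, the same to the tenth.

Across 301 counted pairs of 218 reactions in this class, the sizes of the moves have these medians: 7.6 kcal/mol for a barrier, 0.5 kcal/mol for a gap; for eight of ten gaps the move is 0.9 kcal/mol or less; of the 196 pairs whose gap is called at B3LYP-D3(BJ)/def2-SVP, the order at ωB97M-V/def2-TZVP is the same in 168, the reverse in none and too close to call in 28; this pair is among those counted.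

Turning to a further pair of the class, what the gap is at B3LYP-D3(BJ)/def2-SVP serves as the estimate at ωB97M-V/def2-TZVP, and eight of ten stay within 0.9 kcal/mol of that; a barrier by itself moves by 7.6 kcal/mol in the median, at least twice as far as a gap (0.5 kcal/mol); what is counted is what the change of level does to a pair's gap, not the error of either level.

Worked on this pair: a move of 0.0 kcal/mol, within the allowance of 0.9 kcal/mol; and the order stands: the lower barrier is the methoxy member's at B3LYP-D3(BJ)/def2-SVP and at ωB97M-V/def2-TZVP.

How often such an estimate holds was counted on some computed cases of the class; for further cases it may hold less often.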